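What does this molecule become, bond by bond, when its ring opens?

Start with the groups on the reacting atoms, in the reaction as drawn: `C[Si](C)(C)C[C@@H:2]1[CH:1]=[CH:8][C:9]1=O>>C[Si](C)(C)C/[CH:2]=[CH:1]\[CH:8]=[C:9]=O`. As drawn, from left to right, this step is an electrocyclic ring opening of a cyclobutenone to a vinylketene.

The reactant is a four-membered ring of C1, C2, C8 and C9. C2 bears one hydrogen and a trimethylsilylmethyl group, whose methylene joins this ring carbon to a silicon atom with three methyl groups. C9, the neighbour of C2 in the ring, is the carbonyl carbon. C1 and C8 carry one hydrogen each and are joined by the ring's double bond. In the step, C9-C2 breaks and the ring becomes an open chain. C1-C2 rises to a double bond. C8-C1 drops to a single bond. C9-C8 rises to a double bond, which gives C9 two double bonds, one to C8 and one to oxygen. C2 is a defined stereocentre in the reactant; in the product it is an alkene carbon, with its trimethylsilylmethyl group drawn cis to C8 across C1-C2.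

The geometries are those optimised in the gas phase, and a solvent model enters by single-point energies on them; the zero of every barrier is the reactant at its lowest located minimum; barriers are told in electronic energy, at B3LYP-D3(BJ)/def2-SVP. This step's barrier is 30.5 kcal/mol in the gas phase and 30.9 kcal/mol in a conductor-like polarizable continuum model of toluene, and the shift is +0.4 kcal/mol. With 919 steps of this class counted, the median of the shifts is +0.8 kcal/mol, and +0.3 kcal/mol to +1.1 kcal/mol is the span of eight in ten; this step, itself counted, lies within that span. If a further step of this class is in question, add 0.8 kcal/mol to its barrier in the gas phase to estimate the one in the conductor-like model of toluene, in most cases within 0.5 kcal/mol, the span's greatest distance from the median; the margin is as wide as the shift scatters in the class and says nothing of a model's accuracy; with 0.5 kcal/mol of margin on 0.8 kcal/mol, eight cases of ten share the sign of the shift, while its size runs from +0.3 kcal/mol to +1.1 kcal/mol. This step's barrier by the rule is 30.5 kcal/mol plus 0.8 kcal/mol, which is 31.3 kcal/mol; the calculation in the conductor-like model of toluene gives 30.9 kcal/mol; the gap, 0.4 kcal/mol, lies inside the margin; the barrier in the gas phase, left as it is, lies just as far from the value computed in the conductor-like model of toluene, 0.4 kcal/mol.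

How often such an estimate holds was counted on some computed cases of the class; for further cases it may hold less often.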